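`C[C:7](/[N:5]=[C:9](/N)O)=[CH2:1]`

Which bonds have to be made, and which gain or lose order, between C1, C7, N5 and C9 in `C[C:7](/[N:5]=[C:9](/N)O)=[CH2:1]>>C[C:7]1=[N:5][C:9](N)(O)[CH2:1]1`? The steps classed with this one are steps that start from one molecule, taken from a public data set and computed anew; they share one pattern of bonds with it: a carbon-carbon bond forms, a carbon-nitrogen single bond becomes a double bond, a carbon-carbon double bond becomes a single bond and a carbon-nitrogen double bond becomes a single bond. In the steps of one class the same bonds change and the same ones share an atom; the members have at most 10 non-hydrogen atoms.

What is the starting molecule? It is an open, uncharged chain in which C1 is a methylene end, double-bonded to C7. C7 bears a methyl group and is joined by a single bond to N5. N5 carries no hydrogen and is double-bonded to C9, and C9 bears an amino group and a hydroxy group.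

What happens along that chain? C9-C1 forms between its two ends. C7-C1 drops to a single bond, C7-N5 rises to a double bond, and C9-N5 drops to a single bond.

What shape do the reacting atoms take on the way? At the saddle point the reacting atoms form a ring of four atoms.

What is new in the product, `C[C:7]1=[N:5][C:9](N)(O)[CH2:1]1`? It holds a ring of four atoms, with C7-N5 as the one double bond of that ring. C9 is a saturated ring carbon bearing the amino and hydroxy groups, and C1 is a ring methylene.

Electronic energies in the gas phase, barriers from the minimum at the reactant end of the path; both levels on geometries from B3LYP-D3(BJ)/def2-SVP. The barrier of this step: 49.4 kcal/mol at M06-2X/def2-TZVP; 47.2 kcal/mol at ωB97M-V/def2-TZVP; the move, -2.2 kcal/mol. Eight of ten of the 289 steps of its class computed alike show a move between -2.8 kcal/mol and -1.5 kcal/mol, with a median of -2.1 kcal/mol: this step lies inside that span. What carries over to a next step computed alike is the barrier at M06-2X/def2-TZVP plus the class's median, with an allowance of 0.7 kcal/mol, as an estimate of the barrier at ωB97M-V/def2-TZVP: of the steps counted, eight of ten or more bear that out. With nothing added this step's barrier at M06-2X/def2-TZVP lies 2.2 kcal/mol from the one at ωB97M-V/def2-TZVP; the class's median brings it to 47.3 kcal/mol, which is 0.1 kcal/mol off: within the allowance. The 289 steps counted include this step.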